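How high is the barrier of this rearrangement, and how far does the number differ from one set of conditions to the next?

The ring of atoms in which the bonds change exists at the saddle point, and its members can be read off the reaction as drawn: `Cc1ccc(/[CH:9]=[CH:5]\[CH2:1][O:4][CH:7]=[CH2:6])cc1>>Cc1ccc([C@H:9]([CH2:6][CH:7]=[O:4])[CH:5]=[CH2:1])cc1`. Take the reactant and walk along its chain. C6 is the methylene end of a vinyl group, and its double bond runs to C7. C7 is bonded to the ether oxygen O4, O4 to the methylene carbon C1 and C1 to C5, and C5 carries a double bond to C9. C9 bears the aryl group, which stands cis to C1 across C5-C9 as drawn. That makes a chain of six atoms with C6 and C9 at its ends. At the saddle point these reacting atoms form a ring of six atoms in a chair, closed by the incoming C6-C9 bond.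

Now take the bonds around that ring, one at a time. C6-C9 forms, a new carbon-carbon bond between the two chain ends. O4-C1 breaks, which parts the ether oxygen from its methylene neighbour. The other four bonds change order. C7-O4 rises to a double bond and C6-C7 drops to a single bond, which turns the vinyl ether end into an aldehyde with C7 as its carbonyl carbon. On the other side, C1-C5 rises to a double bond and C5-C9 drops to a single bond, which leaves a new vinyl group on C9 with C1 as its methylene end. In the product C9 is a stereocentre carrying a hydrogen, the aryl group, that vinyl group and the methylene C6 leading to the aldehyde. The aryl group and its methyl substituent lie outside the six atoms and are drawn unchanged on both sides.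

What does it cost to pass through this arrangement?

Energies are electronic, at B3LYP-D3(BJ)/def2-SVP; the barrier is counted from the minimum at the reactant end of the path; each number in a solvent rests on single points at the gas-phase geometries and is set against the gas phase; 0.5 kcal/mol or less counts as about the same. The calculation gives this rearrangement a barrier of 27.9 kcal/mol in the gas phase. For acetonitrile, the conductor-like model lowers the barrier by 0.9 kcal/mol; SMD lowers it by 0.3 kcal/mol: the second counts as about the same as in the gas phase. For toluene, the conductor-like model lowers the barrier by 0.5 kcal/mol; SMD leaves it unchanged to the tenth of a kcal/mol: both count as about the same as in the gas phase. Between the two solvents in the conductor-like model the barrier differs by 0.4 kcal/mol, which counts as about the same. Charges are IAO charges. The labelled atoms as drawn are the five carbons C1, C5, C6, C7 and C9 and the oxygen O4, and at them C6-C9 forms, O4-C1 breaks, C7-O4 and C1-C5 each rise to a double bond, and C6-C7 and C5-C9 each drop to a single bond. The labelled atoms bear 0.15 e more charge, whatever its sign, at the transition state than at the reactant end of the path. In every 100 steps computed alike whose labelled atoms bear over 0.10 e more charge, signs aside, at the transition state, acetonitrile in the conductor-like model lowers the barrier in 73, raises it in 7 and leaves it about the same in 20: this step belongs to the 73 with the lower barrier; in SMD acetonitrile leaves this step's barrier about the same.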